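`C=C[C:2](C(=O)OC)=[N+:8]=[N-:3].FC(F)(F)[C:7]#[CH:6]>>C=C[C@@:2]1(C(=O)OC)[N:8]=[N:3][C:7](C(F)(F)F)=[CH:6]1`

`COC(=O)[C:2](C#N)=[N+:8]=[N-:3].FC(F)(F)[C:7]#[CH:6]>>COC(=O)[C@:2]1(C#N)[N:8]=[N:3][C:7](C(F)(F)F)=[CH:6]1`

Each of the two reactions drawn here, read from left to right, is a 1,3-dipolar cycloaddition of a diazo compound to an alkyne.

Both reactions use the same small alkyne, with a hydrogen on C6 and a trifluoromethyl group on C7. Both diazo compounds also carry a methyl ester group on the diazo carbon C2, and in each the diazo unit runs C2, N8, N3, with a positive charge drawn on N8 and a negative charge on N3.

The bond changes are the same in the vinyl member and the cyano member. Two new bonds form, C2-C6 and N3-C7, and no bond breaks. C2-N8 drops to a single bond, and C6-C7 is drawn triple on the left and double on the right.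

The one group that is changed sits on C2. In the vinyl member it is a vinyl group, two carbons joined by their own double bond; in the cyano member it is a cyano group, a carbon triply bonded to a nitrogen. C2 gains a bond in the reaction, so the changed group stands directly on a reacting atom.

Each product is a five-membered ring of C2, N8, N3, C7 and C6, drawn with a double bond between N8 and N3 and another between C6 and C7. C2 is now a ring carbon with four single bonds: to N8, to C6, to the ester carbon and to the changed group. The trifluoromethyl group stays on C7, the ring carbon bonded to N3, and the formal charges of the diazo unit are gone.

Electronic energy and the level B3LYP-D3(BJ)/def2-SVP apply to every barrier here; both media use one set of geometries, optimised in the gas phase; gaps of 1.0 kcal/mol or less are left uncalled; either member's barrier starts from the separated molecules.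

In the gas phase the calculation gives 12.4 kcal/mol for the vinyl member and 14.7 kcal/mol for the cyano member; between the two lies a gap of 2.3 kcal/mol, the vinyl member being the lower.

The barriers in a conductor-like polarizable continuum model of acetonitrile are 13.3 kcal/mol for the vinyl member and 16.7 kcal/mol for the cyano member, a gap of 3.4 kcal/mol with the vinyl member as the lower.

With the change of medium the vinyl member's barrier moves by +0.9 kcal/mol and the cyano member's by +2.0 kcal/mol; taken as the cyano member's barrier less the vinyl member's, the gap is +2.3 kcal/mol in the gas phase and +3.4 kcal/mol in the conductor-like model of acetonitrile, a move of 1.1 kcal/mol.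

Across 326 counted pairs of 312 reactions in this class, the median size of a barrier's move is 1.5 kcal/mol, that of a gap's move 0.6 kcal/mol; 1.4 kcal/mol or less is the move of eight gaps in ten; where the gap is called in the gas phase, in 225 pairs, the order holds in the conductor-like model of acetonitrile in 203, turns in 1 and is too close to call in 21; this pair is one of those counted.

As for a further pair of this class, the gap in the conductor-like model of acetonitrile is estimated as the gap in the gas phase, plus or minus 1.4 kcal/mol in eight cases of ten; a single barrier is another matter: its median move, 1.5 kcal/mol, is at least twice the gap's, 0.6 kcal/mol; how true the continuum model is lies outside these numbers.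

With 1.1 kcal/mol, the move of this pair's gap lies within the allowance of 1.4 kcal/mol; the order of the two holds, with the vinyl member the lower in the gas phase as in the conductor-like model of acetonitrile.

How often such an estimate holds was counted on some computed cases of the class; for further cases it may hold less often.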